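Two groups sit next to the reacting atoms in the reactant, `C/[C:7]([CH3:9])=[C:4](\c1cccc(C#N)c1)[CH:2]=[O:6]`, an enal. The aldehyde group, C2 with its oxygen O6, stands on C4, and a benzene ring with a cyano group meta to that link stands on C4 as well. The product, `C[C:7](=[CH2:9])/[C:4](c1cccc(C#N)c1)=[CH:2]\[OH:6]`, is a dienol with its hydroxyl group on C2.

The step drawn here, read from left to right, is a [1,5] sigmatropic shift of hydrogen from a methyl group, cis to the carbonyl group, to the oxygen of an enone or enal, giving a dienol.

The hydrogen at stake is H9. In the reactant it is one of the three hydrogens on the methyl carbon C9, and C7 carries a second methyl group beside C9. On the product side the H9-O6 bond is new, and O6 is now a hydroxyl oxygen. The H9-C9 bond is gone, and C9 is now a methylene end. The chain that links the two atoms runs C9, C7, C4, C2, O6, and O6 is its fifth atom. Along this chain the drawing changes at every link: C9-C7 rises to a double bond, C7-C4 drops to a single bond, C4-C2 rises to a double bond, and C2-O6 drops to a single bond. Each side of the step is one neutral molecule, with no formal charge on any atom of the chain.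

Energies, geometries and harmonic frequencies alike come from B3LYP-D3(BJ)/def2-SVP, gas phase; the two reaction energies told here are taken between the reactant and the product, each at its lowest located minimum, as the product side's energy less the reactant side's; throughout this class one molecule becomes another. In electronic energy the reaction energy is 7.7 kcal/mol, with zero-point energy 8.6 kcal/mol: this step's correction comes to +0.9 kcal/mol. The correction is a change in zero-point energy, the energy that every vibration keeps even at absolute zero: no molecule is gained or lost here, so the correction reflects stiffer or softer vibrations, not more or fewer of them. Over 14,077 computed steps of every class in which one molecule becomes another (up to 26 non-hydrogen atoms), the corrections centre on a median of 0.0 kcal/mol, with four in five between -0.9 kcal/mol and +1.8 kcal/mol; without a class to go by, the estimate is the electronic reaction energy itself, give or take 1.8 kcal/mol. Set apart as this class, 153 counted steps show a median correction of +0.8 kcal/mol, with +0.5 kcal/mol to +1.0 kcal/mol for four in five; this step's own correction lies inside that range. The class's rule gives a further step's reaction energy with zero-point energy as its electronic reaction energy plus 0.8 kcal/mol, give or take 0.3 kcal/mol, that range's farthest reach from its median; the two margins come from how far the corrections scatter; the error of the level itself is in neither. Worked on this step, the rule by the count of molecules keeps 7.7 kcal/mol; computed: 8.6 kcal/mol; 0.9 kcal/mol apart, inside the count's margin of 1.8 kcal/mol. Worked with the class's median, 7.7 kcal/mol plus 0.8 kcal/mol comes to 8.5 kcal/mol, 0.1 kcal/mol from the computed 8.6 kcal/mol, inside the class's margin of 0.3 kcal/mol; the nearer estimate is the class's.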